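Which groups sit on the reacting atoms? The ylide `CC/[CH:7]=[N+:6](/C)[CH2-:3]` has its formal positive charge on N6, which also bears a methyl group. C7 is drawn double-bonded to N6 and carries an ethyl group and a hydrogen. C3 is an unsubstituted methylene end with the formal negative charge. The alkyne `CS[C:8]#[CH:4]` has a methylthio group on C8 and a hydrogen on C4. Each molecule brings one substituted and one unsubstituted reacting carbon.

Which bonds can form? The ends of the ylide, C3 and C7, can meet the two alkyne carbons in two ways, and each way closes a ring of five atoms. One way is `CC/[CH:7]=[N+:6](/C)[CH2-:3].CS[C:8]#[CH:4]>>CC[C@@H:7]1[N:6](C)[CH2:3][C:8](SC)=[CH:4]1`: C7-C4 forms and C3-C8 forms, and this path goes by the name substituted carbon at unsubstituted carbon. The other way is `CC/[CH:7]=[N+:6](/C)[CH2-:3].CS[C:8]#[CH:4]>>CC[C@@H:7]1[N:6](C)[CH2:3][CH:4]=[C:8]1SC`: C7-C8 forms and C3-C4 forms, and this path goes by the name substituted carbon at substituted carbon. On either path C7-N6 drops to a single bond, and the triple bond between C4 and C8 ends up drawn as a double bond.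

What would the structures alone lead one to expect? One would expect the filled orbital of the ylide to do the main work. The forecaster reasoned, probably mistakenly, that the ethyl group should enlarge that orbital at C7; an alkyl donor tends to shift the orbital toward the other end, here C3. It reasoned that the sulfur lone pair should push electron density toward C4 and, mistakenly, that this should give C4 the large coefficient in the accepting orbital of the alkyne; such donation gives C4 the large coefficient in the filled orbital instead. From these premises the forecaster argued that large should meet large, with C7 bonding to C4. It thought that sulfur on C8 could carry the partial charge left there once the first bond had formed. The forecaster pictured the rival pairing as forcing C7 and its ethyl group toward C8 and its methylthio group. The forecaster expected that the substituted carbon at unsubstituted carbon path would have the lower barrier. What follows is electronic energy at ωB97M-V/def2-TZVP on geometries from B3LYP-D3(BJ)/def2-SVP in the gas phase wherever nothing else is named, with each barrier counted from the separated molecules. The blind forecast that the substituted carbon at unsubstituted carbon path would have the lower barrier does not hold: the barrier in electronic energy above the separated molecules at ωB97M-V/def2-TZVP//B3LYP-D3(BJ)/def2-SVP in the gas phase on the substituted carbon at unsubstituted carbon path, -1.9 kcal/mol, and that on the substituted carbon at substituted carbon path, -2.5 kcal/mol, are about the same.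

How far apart do the two barriers stand? The barrier in electronic energy above the separated molecules at ωB97M-V/def2-TZVP//B3LYP-D3(BJ)/def2-SVP in the gas phase of the substituted carbon at substituted carbon path and that of the substituted carbon at unsubstituted carbon path lie 0.6 kcal/mol apart, which counts as about the same. The substituted carbon at substituted carbon path and the substituted carbon at unsubstituted carbon path lie too close to name a winner.

How far have the forming bonds come at the saddle points? By bond order is meant the Wiberg bond order in the IAO basis, at B3LYP-D3(BJ)/def2-SVP. The transition state is early in both paths. One optimised saddle point shows lengths of 2.49 Å for C7-C4 and 2.64 Å for C3-C8 at the transition state of the substituted carbon at unsubstituted carbon path. The other optimised saddle point shows lengths of 2.62 Å for C7-C8 and 2.50 Å for C3-C4 at the transition state of the substituted carbon at substituted carbon path. On the second of these structures, at the transition state of the substituted carbon at substituted carbon path, C3-C4 and C7-C8 are about equally far along. Set side by side, the two paths are about the same in the mean share of their change in bond order that the two forming bonds have made and the synchronicity, all at the transition state.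

What separates the two products? In `CC[C@H:7]1[CH:4]=[C:8](SC)[CH2:3][N:6]1C` the carbon with the methylthio group is joined to the ring methylene C3, whereas in `CC[C@H:7]1[C:8](SC)=[CH:4][CH2:3][N:6]1C` it is joined to C7 with its ethyl group. Each ring holds one carbon-carbon double bond, and the methylthio group stands on it in both. On the product side, the reaction energy in electronic energy between the separate, relaxed molecules of the two sides at ωB97M-V/def2-TZVP//B3LYP-D3(BJ)/def2-SVP in the gas phase on the substituted carbon at substituted carbon path, -89.0 kcal/mol, is lower than that on the substituted carbon at unsubstituted carbon path, -87.5 kcal/mol.

One further pair of barriers remains to be set beside the first. In the calculation, the barrier in electronic energy above the separated molecules at B3LYP-D3(BJ)/def2-SVP in the gas phase on the substituted carbon at unsubstituted carbon path, -5.2 kcal/mol, and that on the substituted carbon at substituted carbon path, -5.8 kcal/mol, are about the same.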